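`CC(=O)OC[c:5]1[n:1][n:4](C)[c:2](=O)[o:9]1`

As drawn, the ring of the reactant bears a methyl group on N4, a carbonyl oxygen on C2, and on C5 a methylene group whose oxygen belongs to an acetate ester: `CC(=O)OC[c:5]1[n:1][n:4](C)[c:2](=O)[o:9]1>>CC(=O)OC[C:5]#[N+:1][N-:4]C.O=[C:2]=[O:9]`. The step drawn here, read from left to right, is a loss of carbon dioxide from a 1,3,4-oxadiazol-2(3H)-one to a nitrile imine. The reactant, `CC(=O)OC[c:5]1[n:1][n:4](C)[c:2](=O)[o:9]1`, is a five-membered ring of two carbons, two nitrogens and one oxygen, and it carries no formal charge. Within that ring, C5 is bonded to N1 and O9, N4 to N1 and C2, and C2 to O9. Two ring bonds break, C5-O9 and N4-C2, and the one molecule becomes two. No pair of atoms that stands apart in the reactant is bonded in the products. One product, `O=[C:2]=[O:9]`, is carbon dioxide, built from C2, O9 and the carbonyl oxygen of the ring; here C2-O9, drawn single in the ring, rises to a double bond. The other product, `C[N-:4][N+:1]#[C:5]COC(C)=O`, is an open chain. In it C5-N1, drawn double in the ring, rises to a triple bond, and C5 has the methylene carbon as its other partner. N1 bears a formal positive charge, and N4, bonded to N1 and to its methyl group, bears a formal negative charge. The energies are electronic, in the gas phase; the two levels differ in how the energy is computed, not in the structures: the geometries are those of B3LYP-D3(BJ)/def2-SVP; by reaction energy is meant the difference between the separate, relaxed molecules of the two sides. From M06-2X/def2-TZVP to ωB97M-V/def2-TZVP this step's reaction energy goes from 47.1 kcal/mol to 48.7 kcal/mol; that is a shift of +1.6 kcal/mol. Among the 111 steps counted for this class, shifts run from +1.6 kcal/mol to +3.8 kcal/mol in eight cases of ten, with a median of +2.5 kcal/mol; among those counted, this step lies at the lower end of that span. With a further step of this class in hand, its reaction energy at M06-2X/def2-TZVP plus 2.5 kcal/mol stands for the one at ωB97M-V/def2-TZVP, with a margin of 1.3 kcal/mol, as far as that span reaches from the median; what the margin covers is the shift's spread among the counted steps, not the error of either level. On this step: 47.1 kcal/mol plus 2.5 kcal/mol gives 49.6 kcal/mol, where ωB97M-V/def2-TZVP gives 48.7 kcal/mol; the difference, 0.9 kcal/mol, is inside the margin.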